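`CNC(=O)[C@@H:5]([O:7][CH:6]=[CH2:4])[CH:9]=[CH2:3]`

Bonds to make and break: C4-C3 forms and O7-C5 breaks. In the same step C6-O7 rises to a double bond, C5-C9 rises to a double bond, C4-C6 drops to a single bond and C9-C3 drops to a single bond.

The reactant, plain: `C=CO[C@@H](C=C)C(=O)NC`. With labels: `CNC(=O)[C@@H:5]([O:7][CH:6]=[CH2:4])[CH:9]=[CH2:3]`. Reading it out from the amide end: a methylamide group, its nitrogen carrying one methyl and one hydrogen, its carbonyl carbon bonded to C5. C5 is the stereogenic centre of the reactant. Its four substituents are a hydrogen, that carbonyl carbon, the ether oxygen O7 and the alkene carbon C9. C9 carries one hydrogen and is double-bonded to C3, a methylene end. On the other side of the ether oxygen sits C6, which carries one hydrogen and is double-bonded to C4, the second methylene end.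

So the reacting atoms, taken in ring order, are C3, C9, C5, O7, C6 and C4. At the transition state they form a ring of six atoms, in a boat shape. The methylamide group on C5 is the one substituent on this ring. Every other reacting carbon carries hydrogens alone.

The product, plain: `CNC(=O)/C=C/CCC=O`. With labels: `CNC(=O)/[CH:5]=[CH:9]/[CH2:3][CH2:4][CH:6]=[O:7]`. It is an open chain and an isomer of the reactant. The methylamide group stays on C5, which now carries one hydrogen and is an alkene carbon, with its stereocentre gone. Across the alkene from C5 stands C9, drawn trans, with the amide carbonyl carbon on one end and C3 on the other. Next along the chain come two methylene groups, C3 and C4. The chain ends at C6, an aldehyde carbon with one hydrogen, and the former ether oxygen O7 is now the aldehyde oxygen. The amide sits at one end of the product and the aldehyde at the other.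

42 reactions that we have computed ourselves make up a card of this reaction's class: each, as drawn, a Claisen-type [3,3]-sigmatropic rearrangement of an allyl vinyl or allyl aryl ether, sulfide or amine, each with a path that joins its two ends; all of them are computed here along the path that passes through a boat-shaped saddle point and forms the new stereogenic double bond in the (E) form, and start from a 4-substituted allyl vinyl ether. Energies are electronic energies at ωB97M-V/def2-TZVP//B3LYP-D3(BJ)/def2-SVP in the gas phase; a barrier counts from the minimum at the reactant end of the path. On the card the middle eight tenths of the barriers run from 32.3 kcal/mol to 36.5 kcal/mol, around a median of 34.6 kcal/mol. The card's test on itself: each member is left out in turn and given the median of the others; the mean absolute error is 1.3 kcal/mol, and 76% of the estimates lie within two kcal/mol. Left out in its turn, this reaction is given 34.6 kcal/mol. Its calculated barrier is 35.9 kcal/mol. Against the card's middle eight tenths this barrier lies inside the span. The estimate is 1.3 kcal/mol too low; this miss is about as large as the card's mean error, 1.3 kcal/mol. At the saddle point, for C4-C3 eight of ten of the card's reactions have 2.45 Å to 2.62 Å, the card estimates 2.56 Å, and the calculation gives 2.54 Å; for O7-C5 eight of ten of the card's reactions have 2.00 Å to 2.08 Å, the card estimates 2.02 Å, and the calculation gives 2.03 Å. The saddle point is central, judged by how far the bond changes have come.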